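Bonds to make and break in this step: `Cc1ccc([N+:2](=[CH2:4])[CH-:8]/[CH:3]=[CH:1]/C)cc1>>Cc1ccc([N:2]2[CH2:4][C@@H:1](C)[CH:3]=[CH:8]2)cc1`. C4-C1 forms, and no drawn bond breaks outright. N2-C4 drops to a single bond, C3-C1 drops to a single bond, and C8-C3 rises to a double bond. As drawn, from left to right, this step is a 1,5-electrocyclisation of a C-vinyl azomethine ylide.

Now the groups around the reacting atoms. N2 carries a para-methylphenyl ring and has the formal plus charge, and C8 has the formal minus. C4 is a bare methylene end, while C1 carries a methyl group and a hydrogen. C8 is joined to C3 and C3 to C1, so joining C4 to C1 closes a ring through N2. The product holds a five-membered ring and no formal charges.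

Open points for the notes: how long is the new bond at the saddle point, how far have the drawn changes gone by then, and how high is the climb?

The optimised transition state has C4-C1 at 2.50 Å at the transition state, set against C4-C1 at 1.55 Å at the product end of the path. Bond orders are Wiberg bond orders in the IAO basis and charges are IAO charges, at B3LYP-D3(BJ)/def2-SVP. How far has the new bond come on that measure? C4-C1 stands at 31% of its change in bond order at the transition state, with a C4-C1 bond order of 0.42.

What about the neighbouring bonds at that point? The structure shows a C8-C3 bond order of 1.50, an N2-C4 bond order of 1.24 and a C3-C1 bond order of 1.42.

What happens to the charges on the two carbons that bond? The calculation has C4 with a charge of -0.35 e at the reactant end of the path, then C4 with a charge of -0.30 e at the transition state. For the partner carbon it has C1 with a charge of -0.18 e at the reactant end of the path, then C1 with a charge of -0.15 e at the transition state.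

Where does the saddle point lie between the two ends? The transition state is early. And the shape of the path? The path runs in one stage.

That leaves the energies. Unless something else is named, an energy here is an electronic energy at ωB97M-V/def2-TZVP on geometries from B3LYP-D3(BJ)/def2-SVP in the gas phase and a barrier is counted from the minimum at the reactant end of the path. The climb comes out as a barrier of 8.2 kcal/mol above the minimum at the reactant end of the path, in electronic energy at ωB97M-V/def2-TZVP//B3LYP-D3(BJ)/def2-SVP in the gas phase. The step ends with a reaction energy that comes to -47.3 kcal/mol between the minima at the two ends of the path, in electronic energy at ωB97M-V/def2-TZVP//B3LYP-D3(BJ)/def2-SVP in the gas phase.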